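The question is which bonds change between the labelled atoms of this step, and what barrier the step has. In the azide `N#CC[N:1]=[N+:4]=[N-:8]`, N1 bears a cyanomethyl group: its methylene carbon is bonded directly to N1, and its cyano group stands one carbon further out. N4 is the central nitrogen and carries a formal plus charge. N8 is the terminal nitrogen, carries a formal minus charge and has no substituent. In the alkyne `CS[C:3]#[C:6]C`, C3 bears a methylthio group, bonded through sulfur, and C6 bears a methyl group, so the two ends of the triple bond carry different groups. The reaction as drawn is `N#CC[N:1]=[N+:4]=[N-:8].CS[C:3]#[C:6]C>>CS[c:3]1[n:1](CC#N)[n:4][n:8][c:6]1C`. As drawn, from left to right, this step is a 1,3-dipolar cycloaddition of an azide to an alkyne.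

Two bonds form. N1-C3 is a new bond, joining the azide nitrogen that bears the cyanomethyl group to the alkyne carbon that bears sulfur. N8-C6 is the other new bond, joining the terminal azide nitrogen to the alkyne carbon that bears the methyl group. No bond breaks as drawn. C3-C6 is drawn as a triple bond in the alkyne and N4-N8 as a double bond in the azide, and each of the two stands in the product as a bond of the new ring. The cyano, methylthio and methyl groups stay as drawn. The product `CS[c:3]1[c:6](C)[n:8][n:4][n:1]1CC#N` has a new five-membered ring with three nitrogens in a row and two carbons, and it is drawn without formal charges; the cyanomethyl group on N1 and the methylthio group on C3 now stand on neighbouring ring atoms.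

Barriers from the separated molecules, in electronic energy, in the gas phase, on geometries optimised at B3LYP-D3(BJ)/def2-SVP. This step's barrier is 13.1 kcal/mol at B3LYP-D3(BJ)/def2-SVP and 16.7 kcal/mol at B3LYP-D3(BJ)/def2-TZVP: it moves by +3.6 kcal/mol. Eight of ten of the 131 steps of its class computed alike show a move between +3.0 kcal/mol and +4.9 kcal/mol, with a median of +3.6 kcal/mol: this step lies inside that span. Add the class's median to a barrier at B3LYP-D3(BJ)/def2-SVP: in eight of ten or more of these steps the sum lay within 1.3 kcal/mol of the barrier at B3LYP-D3(BJ)/def2-TZVP; on a next step of the class allow for as much. For this step the sum is 16.7 kcal/mol and the barrier at B3LYP-D3(BJ)/def2-TZVP 16.7 kcal/mol: 0.0 kcal/mol apart, within the allowance; without the median added the miss is 3.6 kcal/mol; this step is itself among the 131 steps counted.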